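`C[S@@:2](=[O:5])[S:7][CH:1](C1CC1)C1CC1`

Take the bonds that have to be made and broken at H1, O5, C1, S7 and S2, and read them off the reaction as drawn: `C[S@@:2](=[O:5])[S:7][CH:1](C1CC1)C1CC1>>C[S:2][OH:5].C1CC1[C:1](C1CC1)=[S:7]`. The step drawn here, read from left to right, is a syn elimination of a thiosulfinate over five centres, giving a thiocarbonyl compound and a sulfenic acid.

What do you have on the left? The thiosulfinate is `C[S@@:2](=[O:5])[S:7][CH:1](C1CC1)C1CC1`, with a methyl group and O5 on S2, and with S7 as the link between S2 and C1. Now look at C1: it carries H1 and two cyclopropyl groups, and its fourth bond goes to S7. You can also see that S2 is a stereocentre as drawn. What do you have on the right? The sulfenic acid `C[S:2][OH:5]` has the methyl group on S2, and O5 stands between S2 and H1. In the thiocarbonyl compound `[S:7]=[C:1](C1CC1)C1CC1`, C1 carries S7 and the two cyclopropyl groups.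

Which bonds are new, and which are gone? H1-O5 forms, H1-C1 breaks and S7-S2 breaks. C1-S7 rises to a double bond, and S2-O5 drops to a single bond. Which atoms make up the ring of the transition state? You count five: H1, C1, S7, S2 and O5.

The energies are electronic, in the gas phase; the two levels differ in how the energy is computed, not in the structures: the geometries are those of B3LYP-D3(BJ)/def2-SVP; each reaction energy is taken between the separate, relaxed molecules of the two sides. For this step the calculation gives a reaction energy of 3.9 kcal/mol at B3LYP-D3(BJ)/def2-SVP and of 12.1 kcal/mol at B3LYP-D3(BJ)/def2-TZVP, a shift of +8.2 kcal/mol. Over 96 counted steps of this class, the shift has its median at +7.0 kcal/mol; +5.5 kcal/mol to +8.2 kcal/mol holds eight of ten; this step is among those counted and lies at the upper end of that span. For a further step of this class, add 7.0 kcal/mol to its reaction energy at B3LYP-D3(BJ)/def2-SVP to estimate the one at B3LYP-D3(BJ)/def2-TZVP; 1.5 kcal/mol is the margin (how far that span reaches from its median); it is the shift's spread that the margin measures: how near either level comes to the true value is another matter. On this step: 3.9 kcal/mol plus 7.0 kcal/mol gives 10.9 kcal/mol; at B3LYP-D3(BJ)/def2-TZVP the calculation gives 12.1 kcal/mol; the difference, 1.2 kcal/mol, is inside the margin; taken over unchanged, the value at B3LYP-D3(BJ)/def2-SVP would lie 8.2 kcal/mol from the one at B3LYP-D3(BJ)/def2-TZVP.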